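`[H]/N=C\[O:2][C:9](=[CH2:1])[CH:3](C)C`

At the saddle point the reacting atoms C1, C3 and C9 form a ring of three atoms, and every bond that changes touches this ring. The reactant is `[H]/N=C\OC(=C)C(C)C`, with labels `[H]/N=C\[O:2][C:9](=[CH2:1])[CH:3](C)C`. In it C9 carries three neighbours: the oxygen O2, the terminal methylene carbon C1 through a double bond, and the isopropyl carbon C3. The product is `[H]/N=C\[O+:2]=[C-:9]/[CH2:1][CH:3](C)C`. Here the isopropyl group stands on C1, and C9 keeps only O2 and C1 as neighbours. The step is therefore a shift of the isopropyl group from one carbon to the adjacent one: C3-C9 breaks and C3-C1 forms. As drawn, C9-C1 drops to a single bond and C9-O2 rises to a double bond, which leaves a formal positive charge on O2 and a formal negative charge on C9. The imine end of the molecule is drawn the same on both sides of the arrow.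

A carbon group that migrates across a double bond and leaves formal charges where there were none raises the question of cost. How high is the barrier, and by how much does the number move when the same structures are evaluated at another level? For what comes next, the level is B3LYP-D3(BJ)/def2-SVP in the gas phase and the energies are given in electronic energy, unless something else is named; a barrier is counted from the minimum at the reactant end of the path. The saddle point and the minima on both sides were optimised at that level, and each other level is a single point on those structures.

The shifts come before the barriers. With the dispersion correction left out of the name, going from B3LYP-D3(BJ)/def2-SVP to B3LYP/def2-SVP//B3LYP-D3(BJ)/def2-SVP, in electronic energy in the gas phase, moves the barrier, counted from the minimum at the reactant end of the path, by 0.7 kcal/mol, which counts as about the same. For the second of the other levels, going from B3LYP-D3(BJ)/def2-SVP to M06-2X/def2-TZVP//B3LYP-D3(BJ)/def2-SVP, in electronic energy in the gas phase, lowers the barrier, counted from the minimum at the reactant end of the path, by 2.5 kcal/mol. For the third, going from B3LYP-D3(BJ)/def2-SVP to ωB97M-V/def2-TZVP//B3LYP-D3(BJ)/def2-SVP, in electronic energy in the gas phase, lowers the barrier, counted from the minimum at the reactant end of the path, by 2.8 kcal/mol.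

The barriers themselves come in the same order of levels. According to the calculation, with the saddle point and the minima on both sides kept as optimised at B3LYP-D3(BJ)/def2-SVP, the barrier in electronic energy above the minimum at the reactant end of the path in the gas phase comes to 88.1 kcal/mol at B3LYP-D3(BJ)/def2-SVP, 88.8 kcal/mol at B3LYP/def2-SVP, 85.6 kcal/mol at M06-2X/def2-TZVP and 85.3 kcal/mol at ωB97M-V/def2-TZVP.

What remains is the energy of the charge-separated product relative to the reactant. At the level of the geometry the calculation gives a 58.9 kcal/mol reaction energy in electronic energy between the minima at the two ends of the path at B3LYP-D3(BJ)/def2-SVP in the gas phase. The next value is a 58.6 kcal/mol reaction energy in electronic energy between the minima at the two ends of the path at B3LYP/def2-SVP//B3LYP-D3(BJ)/def2-SVP in the gas phase. Then the calculation gives a 57.5 kcal/mol reaction energy in electronic energy between the minima at the two ends of the path at M06-2X/def2-TZVP//B3LYP-D3(BJ)/def2-SVP in the gas phase. The series closes with a 55.6 kcal/mol reaction energy in electronic energy between the minima at the two ends of the path at ωB97M-V/def2-TZVP//B3LYP-D3(BJ)/def2-SVP in the gas phase.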